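What is the barrier of the step `C=CC[N:3]=[N+:1]=[N-:6].c1coc([C:4]#[CH:2])n1>>C=CC[n:3]1[n:1][n:6][c:4](-c2ncco2)[cH:2]1` in two kinds of calculation, where does the difference between them stand among the steps of its class, and what is to be allowed for on a next step of that class?

In the azide `C=CC[N:3]=[N+:1]=[N-:6]`, N3 is the nitrogen that carries the allyl group, bonded through the methylene carbon of that group. N1 is the central nitrogen, with the formal positive charge, and N6 is the terminal nitrogen, with the formal negative charge and no substituent. In the alkyne `[CH:2]#[C:4]c1ncco1`, C2 is the terminal carbon and carries a hydrogen. C4 carries the oxazole ring, joined through the ring carbon that stands between the ring oxygen and the ring nitrogen. The step drawn here, read from left to right, is a 1,3-dipolar cycloaddition of an azide to an alkyne.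

Two bonds form. N3-C2 joins the substituted end of the azide to the hydrogen-bearing carbon of the alkyne, and N6-C4 joins the terminal nitrogen to the carbon that carries the oxazole ring. N3-N1, N1-N6 and C2-C4 remain as links between the same atoms, each with its bond order reduced. At the saddle point N3, N1, N6, C4 and C2 form a ring of five atoms. The product `C=CC[n:3]1[cH:2][c:4](-c2ncco2)[n:6][n:1]1` holds a new five-membered triazole ring, in which N3 bears the allyl group, C4 bears the oxazole ring and C2 keeps its hydrogen. The double bond of the allyl group and the oxazole ring are drawn unchanged on both sides of the reaction.

The geometries come from B3LYP-D3(BJ)/def2-SVP; the barriers, electronic energies in the gas phase, count from the separated molecules. From B3LYP/def2-SVP to B3LYP-D3(BJ)/def2-SVP this step's barrier goes from 19.1 kcal/mol to 13.0 kcal/mol: by -6.1 kcal/mol. Among the 134 steps of its class computed alike the median move is -6.6 kcal/mol; between -8.1 kcal/mol and -5.3 kcal/mol lie eight of ten: this step lies inside that span. In eight of ten or more of these steps the class's median, added to the barrier at B3LYP/def2-SVP, gave the barrier at B3LYP-D3(BJ)/def2-SVP to within 1.5 kcal/mol: on a next step of the class computed alike allow for that much. For this step the sum is 12.5 kcal/mol and the barrier at B3LYP-D3(BJ)/def2-SVP 13.0 kcal/mol: 0.5 kcal/mol apart, within the allowance; with nothing added the two barriers lie 6.1 kcal/mol apart; this step is one of the 134 steps counted.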